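The groups on the reacting atoms can be read directly from the drawing of the reaction: `C=[CH:1][C:2](=C)N.C[CH:9]([OH:6])[NH2:3]>>C[CH:9]=[O:6].C=[CH2:1].C=[C:2](N)[NH2:3]`. In `C=[CH:1][C:2](=C)N`, C2 carries an amino group and a methylene end through its double bond, and C1 is a carbon of the vinyl group, joined to C2 by the single bond that links the two double bonds. In `C[CH:9]([OH:6])[NH2:3]`, C9 carries three groups besides its own hydrogen: a methyl group, the amino group with N3 and the hydroxyl group with O6, whose hydrogen is H6. On the product side, the former H6 is bonded to C1 in `C=[CH2:1]`, N3 is bonded to C2 in `C=[C:2](N)[NH2:3]`, and C9 and O6 remain joined in `C[CH:9]=[O:6]`.

Read against the drawing, two bonds form, H6-C1 and N3-C2, and three break, O6-H6, C9-N3 and C2-C1, while C9-O6 rises to a double bond. So the molecule with C9 gives up N3 and H6, and the molecule with C2 is split into two fragments. In the calculation the reacting atoms form a ring of six atoms at the transition state: C1, C2, N3, C9, O6 and H6.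

Three matters stay open. Where on the path does the transition state lie? How high is it? And do these bonds change together or one after the other?

For the numbers that are to come, the level is B3LYP-D3(BJ)/def2-SVP in the gas phase and the energies are given in electronic energy, unless something else is named; a barrier is counted from the complex of the two partners. Throughout, bond orders are Wiberg bond orders in the IAO basis.

Along the path the eye goes to the atoms that must find new partners. N3 and C2 are to become bonded, and H6 is bonded to O6 and has C1 as its destination. C2 and C1 are joined in the reactant, as are C9 and N3. Five bonds have lengths to read: the two that form and the three that break. 25% into the stretch of the path in which the bonds change, the electronic energy at B3LYP-D3(BJ)/def2-SVP in the gas phase stands at 56.2 kcal/mol above the complex of the two partners; H6-C1 is 2.15 Å long (bond order 0.03), N3-C2 is 1.62 Å long (0.72), O6-H6 is 0.98 Å long (0.81), C9-N3 is 1.49 Å long (0.92), C2-C1 is 1.53 Å long (0.96).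

Now the saddle point. Where does it lie? The transition state lies at 51% of the stretch of the path in which the bonds change, and judged by how far the bond changes have come, the transition state is central. How high does the path go there? The climb comes out as a barrier in electronic energy above the complex of the two partners at B3LYP-D3(BJ)/def2-SVP in the gas phase that comes to 77.8 kcal/mol. Beside it stands a barrier in electronic energy above the complex of the two partners at ωB97M-V/def2-TZVP//B3LYP-D3(BJ)/def2-SVP in the gas phase that comes to 82.9 kcal/mol.

At this saddle point the atoms to look at are C1 and C2, whose bond must break, and H6, with its bonds to O6 and C1. 51% into the stretch of the path in which the bonds change, the electronic energy at B3LYP-D3(BJ)/def2-SVP in the gas phase stands at 77.8 kcal/mol above the complex of the two partners; H6-C1 is 1.75 Å long (bond order 0.19), N3-C2 is 1.52 Å long (0.85), O6-H6 is 1.03 Å long (0.66), C9-N3 is 1.54 Å long (0.87), C2-C1 is 2.19 Å long (0.31). At 51% of that stretch the path is not yet at its end: the energy there lies 73.4 kcal/mol above the minimum at the product end of the path. The whole path carries a reaction energy of 4.4 kcal/mol in electronic energy between the minima at the two ends of the path at B3LYP-D3(BJ)/def2-SVP in the gas phase.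

Do the bonds, then, change together or one after the other? The path runs in two stages through a single transition state, with no minimum between them. Which of the five comes first? N3-C2 is half changed at 12% of the stretch of the path in which the bonds change, and along the path C2-C1 lags behind N3-C2. And the two bonds to H6? Along the path H6-C1 and O6-H6 change together. What of the two remaining single bonds, C2-C1 and C9-N3? C9-N3 is half changed at 74% of the stretch of the path in which the bonds change, and along the path C2-C1 changes before C9-N3.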